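`O=[C:5]1[CH:7]=[C:6](c2ccccc2)[C@@H:3]1Oc1ccccc1`

A phenoxy group sits on C3 and a phenyl group sits on C6 in the reaction as drawn, `O=[C:5]1[CH:7]=[C:6](c2ccccc2)[C@@H:3]1Oc1ccccc1>>O=[C:5]=[CH:7]/[C:6](c1ccccc1)=[CH:3]/Oc1ccccc1`. C3 and C6 are neighbours, C3 also carries a hydrogen, and the carbonyl carbon C5 stands on the other side of C3. As drawn, from left to right, this step is an electrocyclic ring opening of a cyclobutenone to a vinylketene.

The reactant, `O=[C:5]1[CH:7]=[C:6](c2ccccc2)[C@@H:3]1Oc1ccccc1`, has a four-membered ring holding one ketone and one carbon-carbon double bond. In that ring, C5 carries the carbonyl oxygen, C7 carries a hydrogen and is double-bonded to C6, and C6 has a single bond to C3, whose bond to C5 completes the ring. C3 is a stereocentre, with the hydrogen, the phenoxy oxygen, C5 and C6 as its four partners, and the drawing fixes one hand.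

The product, `O=[C:5]=[CH:7]/[C:6](=[CH:3]/Oc1ccccc1)c1ccccc1`, is an open chain. C5 stands at the ketene end, double-bonded to its oxygen and to C7, and C3 stands at the other end, carrying the phenoxy oxygen and a hydrogen. One bond is gone: C5-C3 breaks. The product side has no bond between atoms that were apart in the reactant. Between atoms that stay joined, C5-C7 rises to a double bond, C6-C3 rises to a double bond, and C7-C6 drops to a single bond. The C6-C3 double bond is drawn with a fixed geometry, the phenoxy oxygen trans to C7 and on the same side as the phenyl group.

Both levels are run on one set of geometries, from B3LYP-D3(BJ)/def2-SVP; all energies are electronic energies in the gas phase; each reaction energy is taken between the reactant and the product, each at its lowest located minimum. This step's reaction energy reads 0.0 kcal/mol at M06-2X/def2-TZVP and 2.5 kcal/mol at ωB97M-V/def2-TZVP; that is a shift of +2.5 kcal/mol. Among the 919 steps counted for this class, the shift has a median of +2.5 kcal/mol, eight of ten from +2.0 kcal/mol to +3.1 kcal/mol; this step, one of those counted, lies inside that span. With a further step of this class in hand, add 2.5 kcal/mol to the value at M06-2X/def2-TZVP, and the result estimates that step's reaction energy at ωB97M-V/def2-TZVP, allowing 0.6 kcal/mol (how far that span reaches from its median); such a margin covers the move from one level to the other and says nothing of the error left at the second. Worked on this step, 0.0 kcal/mol plus 2.5 kcal/mol makes 2.5 kcal/mol: the value at ωB97M-V/def2-TZVP, to the tenth.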